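The first reaction is `[H]/N=[CH:8]\[CH2:5][C:9](=O)[OH:1]>>O=[C:9]=[CH2:5].[H]/N=[CH:8]\[OH:1]`. Here C8-O1 forms, while C5-C8 and C9-O1 break. The second reaction is `O=C1NCC[CH2:11][NH:6]1>>[H][H].O=C1NCC[C-:11]=[NH+:6]1`. Here H11a-H11b forms, while C11-H11a and C11-H11b break.

The starting molecule of the first reaction is a carboxylic acid with an imine at the other end of its chain. C8 is the imine carbon: it carries one hydrogen and a double bond to a nitrogen that bears a hydrogen of its own. C5 is the methylene carbon between C8 and C9. C9 is the carboxyl carbon, with a double bond to an unlabelled oxygen and a single bond to the hydroxyl oxygen O1. C5-C8 breaks, and C8 leaves the chain. C9-O1 breaks too, and O1 keeps its hydrogen and ends up on C8 through the new bond C8-O1. In effect the hydroxyl group passes from C9 to C8. C5-C9, a single bond in the acid, rises to a double bond. C5 and C9 end up in a ketene, where C9 has double bonds to C5 and to the oxygen it held from the start. C8 ends up in a molecule of its own, with its hydrogen, its double bond to nitrogen and the hydroxyl group O1. At the transition state the reacting atoms C5, C8, O1 and C9 form a ring of four atoms.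

The starting molecule of the second reaction is a cyclic urea. Its ring has six atoms: the carbonyl carbon, the two nitrogens that flank it, and three methylene carbons in a row. N6 is one of the two nitrogens and bears a hydrogen. C11 is the methylene carbon bonded to N6, and H11a and H11b are its two hydrogens. C11-H11a and C11-H11b break at one and the same carbon, and the two hydrogens end up joined by the new bond H11a-H11b, in a hydrogen molecule. N6-C11 rises to a double bond. The ring stays closed, and the carbonyl group and the other nitrogen stay as drawn. The ring product carries formal charges, plus on N6 and minus on C11; N6 keeps its hydrogen, and C11 has none left. At the transition state C11, H11a and H11b form a ring of three atoms, and N6-C11 lies outside it.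

Read side by side, the two drawings share a tally: one bond that forms, two that break, and one further bond that rises to a double bond. Each also ends with a double bond between two atoms that were singly bonded at the start, a pair of carbons in the first reaction, a carbon and a nitrogen in the second. They part in much else. The first reaction starts from an open chain, and its heavy atoms trade partners: a carbon-carbon link and a carbon-oxygen link go, and a different carbon-oxygen link comes. In the second reaction the starting molecule is a ring, and every heavy atom keeps its neighbours. Formal charges appear in the second drawing alone. The hydrogens sit in different places too. In the acid they stand on C5, C8, O1 and the imine nitrogen. In the cyclic urea they stand on both ring nitrogens and on all three methylene carbons, C11 among them.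

Across the two drawings, one or more of the bonds that form or break in the second reaction end at a hydrogen atom, in the first reaction none does; both start from one molecule and end as more than one; the two are paired because their electronic barriers lie within 5.0 kcal/mol, their heavy atoms within three, they share no molecule and are not of one class. Each barrier is counted from the minimum at the reactant end of the path; all stand at ωB97M-V/def2-TZVP on geometries from B3LYP-D3(BJ)/def2-SVP in the gas phase. Temperature 298.15 K; zero-point and thermal terms from a frequency calculation at B3LYP-D3(BJ)/def2-SVP. The barrier of the first reaction, kind by kind, in kcal/mol: 83.4 (electronic energy), 79.8 (with zero-point energy), 79.8 (enthalpy), 80.6 (free energy, harmonic, 1 atm), 80.2 (free energy, low modes after Grimme, 1 M). For the second reaction, in kcal/mol: 86.9 in electronic energy, 80.4 with zero-point energy, 80.4 as an enthalpy, 80.6 as a free energy (harmonic, 1 atm), 80.6 as a free energy (low modes after Grimme, 1 M). From 1 atm to 1 M neither free-energy barrier moves: in each reaction one species becomes one saddle point. The low modes' treatment after Grimme moves the first reaction's barrier by about -0.4 and the second's by about -0.1 kcal/mol in the last step, apart from the standard state. In electronic energy the second reaction's barrier is the higher by 3.5 kcal/mol; in free energy (low modes after Grimme, 1 M) the two lie within 1.0 kcal/mol of each other: the gap has closed to within that mark. Zero-point energy changes the first reaction's barrier less the second's by +2.9, the step to enthalpy by 0.0, the step to free energy by +0.6 and the last step by -0.4 kcal/mol: +3.1 kcal/mol in all, from -3.5 kcal/mol in electronic energy to -0.4 kcal/mol in free energy (low modes after Grimme, 1 M); a plus raises the first reaction's barrier against the second's. Of the four steps zero-point energy moves the gap most; among pairs of this kind (a hydrogen at the changing bonds in one reaction alone; both from one molecule to more than one) chosen as this one is, computed alike, in which one step leads at all, it is that step in 81 of every 100. With zero-point energy the second reaction's barrier changes by -6.5 and the first reaction's by -3.6 kcal/mol: the lower step is the second reaction's.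

C11-H11a breaks at the ring methylene group bonded to N6 in the cyclic urea. Before anything changes the first reaction has five bonds to hydrogen as drawn, the second eight. The first reaction has five modes above 2,500 cm-1 in the reactant and five at the saddle point; the second has eight and six; in both the first count equals the number of bonds to hydrogen atoms; C11-H11a and C11-H11b, the two bonds to hydrogen that break in the second reaction, stand beside two such modes that are missing at its saddle point; the first reaction has no bond to hydrogen that breaks and keeps every such mode. Of the two zero-point steps the modes above 2,500 cm-1 give +0.9 in the first reaction and -8.8 kcal/mol in the second, the lower in the second reaction; all other modes together give -4.5 in the first and +2.3 kcal/mol in the second. The zero-point step is the lower where a hydrogen is among the atoms whose bonds form or break, as in 82 of 100 pairs of this kind; here every pair of the kind is counted, whichever step leads, and only the two zero-point steps are compared. The modes above 2,500 cm-1 are the stretches of the bonds to hydrogen; in the second reaction the two bonds to hydrogen that break have no such stretch at the saddle point, and these stretches' zero-point energy comes off the barrier; the modes above 2,500 cm-1 put 9.7 kcal/mol between the two zero-point steps, and all other modes together close 6.8 kcal/mol of that gap again.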